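Student: If I quote a barrier for this cycloaddition, how far does the number depend on the level at which it is evaluated?

Tutor: Look at the structures before any energy. The one reactant, `CC(=O)[N-:7][N+:1](C)=[CH2:6]`, carries a methylene end, C6, doubly bonded to the positively charged N1, which also bears a methyl group. Next to N1 sits the negatively charged N7, and N7 bears an acetyl group. The other reactant, `C=CC[CH:4]=[CH2:2]`, offers a terminal double bond between C2 and C4. C2 is the unsubstituted end, while C4 carries an allyl group whose own double bond stays as it is. In the product `C=CC[C@H:4]1[N:7](C(C)=O)[N:1](C)[CH2:6][CH2:2]1` a five-membered ring has closed. C6-C2 forms and N7-C4 forms. C6-N1 drops to a single bond, and C2-C4 drops to a single bond. The saddle point located for this step has the endo shape.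

The saddle point and the minima on both sides were optimised at B3LYP-D3(BJ)/def2-SVP; each further level is a single point on those geometries. How high is the barrier at the geometry's own level, and what does each further level make of it? A convention comes before the answer: barriers are counted from the separated molecules; unless something else is named they are given in electronic energy, in the gas phase, at B3LYP-D3(BJ)/def2-SVP.

With that settled, the barrier in electronic energy above the separated molecules in the gas phase, always with the saddle point and the minima on both sides as optimised at B3LYP-D3(BJ)/def2-SVP, comes to 5.4 kcal/mol at B3LYP-D3(BJ)/def2-SVP, 9.1 kcal/mol at M06-2X/6-311+G(d,p), 4.3 kcal/mol at PBE0-D3(BJ)/def2-SVP, 10.3 kcal/mol at ωB97M-V/def2-TZVP, 9.5 kcal/mol at ωB97X-D/6-311+G(d,p) and 7.7 kcal/mol at ωB97X-D/def2-SVP.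

What does ring closure release? At the geometry's own level the calculation finds a reaction energy of -50.2 kcal/mol in electronic energy between the separate, relaxed molecules of the two sides at B3LYP-D3(BJ)/def2-SVP in the gas phase. Among the single points, one yields a reaction energy of -51.4 kcal/mol in electronic energy between the separate, relaxed molecules of the two sides at ωB97M-V/def2-TZVP//B3LYP-D3(BJ)/def2-SVP in the gas phase.

Now the shifts of the barrier against the geometry's own level, in the same order of levels. To begin, in electronic energy in the gas phase, the change from B3LYP-D3(BJ)/def2-SVP to M06-2X/6-311+G(d,p)//B3LYP-D3(BJ)/def2-SVP raises the barrier, counted from the separated molecules, by 3.7 kcal/mol. Next, in electronic energy in the gas phase, the change from B3LYP-D3(BJ)/def2-SVP to PBE0-D3(BJ)/def2-SVP//B3LYP-D3(BJ)/def2-SVP lowers the barrier, counted from the separated molecules, by 1.1 kcal/mol. Then, in electronic energy in the gas phase, the change from B3LYP-D3(BJ)/def2-SVP to ωB97M-V/def2-TZVP//B3LYP-D3(BJ)/def2-SVP raises the barrier, counted from the separated molecules, by 4.9 kcal/mol. Two levels remain that share one name and differ in basis set. For the one, in electronic energy in the gas phase, the change from B3LYP-D3(BJ)/def2-SVP to ωB97X-D/6-311+G(d,p)//B3LYP-D3(BJ)/def2-SVP raises the barrier, counted from the separated molecules, by 4.1 kcal/mol. For the other, in electronic energy in the gas phase, the change from B3LYP-D3(BJ)/def2-SVP to ωB97X-D/def2-SVP//B3LYP-D3(BJ)/def2-SVP raises the barrier, counted from the separated molecules, by 2.3 kcal/mol.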